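`CC(C)/[CH:9]=[S+:1]/[O-:7].CCC[CH:2]=[CH2:3]>>CCC[C@@H:2]1[C@@H:9](C(C)C)[S:1][O:7][CH2:3]1`
`CC(C)/[CH:9]=[S+:1]/[O-:7].CN(C)C(=O)[CH:2]=[CH2:3]>>CC(C)[C@@H:9]1[S:1][O:7][CH2:3][C@H:2]1C(=O)N(C)C`
As drawn, from left to right, either reaction is a 1,3-dipolar cycloaddition of a sulfine (a thiocarbonyl oxide) to an alkene.

The sulfine is the same in the propyl member and the dimethylcarbamoyl member: a chain of three atoms, C9, S1 and O7, with the positive charge on S1 and the negative charge on O7 as drawn. C9 is double-bonded to S1 and bears one hydrogen and an isopropyl group. The alkene also has the same methylene end, C3, in both. Two bonds form in each reaction, C9-C2 and O7-C3, so the two ends of the sulfine close onto the two alkene carbons. No bond breaks outright and no atom is lost. C9-S1 drops to a single bond, and C2-C3 drops to a single bond. The one group that is changed sits on C2, an atom that gains a new bond: the propyl member has a straight propyl chain there, and the dimethylcarbamoyl member has a carbonyl carbon attached to C2, with a nitrogen bearing two methyl groups on that carbonyl carbon. Each product is a saturated five-membered ring running S1, O7, C3, C2, C9, with no formal charges. C9 keeps the isopropyl group in both products, and C2 carries the propyl chain in one and the dimethylcarbamoyl group in the other.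

One set of geometries, from B3LYP-D3(BJ)/def2-SVP, serves both levels; every barrier below is an electronic energy in the gas phase; two barriers that lie 1.0 kcal/mol or less apart count as too close to call; the two barriers have one kind of zero: the separated molecules. Each member's transition state is the exo one; the endo paths are not compared here. At B3LYP-D3(BJ)/def2-SVP the calculation gives 11.0 kcal/mol for the propyl member and 5.6 kcal/mol for the dimethylcarbamoyl member: the two lie 5.4 kcal/mol apart, and the dimethylcarbamoyl member has the lower barrier. The barriers at B3LYP-D3(BJ)/def2-TZVP are 19.2 kcal/mol for the propyl member and 15.5 kcal/mol for the dimethylcarbamoyl member: the two lie 3.7 kcal/mol apart, and the dimethylcarbamoyl member has the lower barrier. The barriers move by +8.2 kcal/mol for the propyl member and by +9.9 kcal/mol for the dimethylcarbamoyl member between B3LYP-D3(BJ)/def2-SVP and B3LYP-D3(BJ)/def2-TZVP: the gap (the dimethylcarbamoyl member's barrier less the propyl member's) goes from -5.4 kcal/mol to -3.7 kcal/mol and so moves by 1.7 kcal/mol. Across 436 counted pairs of 356 reactions in this class, 9.1 kcal/mol is the median size of a barrier's move and 0.9 kcal/mol that of a gap's; eight of ten gaps move by 1.5 kcal/mol or less; counted over the 297 pairs whose gap is called at B3LYP-D3(BJ)/def2-SVP: the same order at B3LYP-D3(BJ)/def2-TZVP in 243, the other order in none, too close to call in 54; the count holds this pair too. When a further pair of the class is taken up, the gap at B3LYP-D3(BJ)/def2-TZVP is usually found within 1.5 kcal/mol of the gap at B3LYP-D3(BJ)/def2-SVP; against a gap's 0.9 kcal/mol, a barrier's own median move is 9.1 kcal/mol: twice as much or more; how true either level is lies outside these numbers. Here the gap moves by 1.7 kcal/mol and so lies beyond the 1.5 kcal/mol that eight of ten keep; the dimethylcarbamoyl member has the lower barrier at B3LYP-D3(BJ)/def2-SVP and at B3LYP-D3(BJ)/def2-TZVP alike: the order holds.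

How often such an estimate holds was counted on some computed cases of the class; for further cases it may hold less often.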